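`C=[C:4]=[CH2:2].N[CH2:5][CH2:3]O`

Notes to self on a double hydrogen transfer. Bookkeeping: C2-H3 forms and C4-H5 forms on the allene side, while H3-C3 breaks and H5-C5 breaks on the amino alcohol side. The whole thing is `C=[C:4]=[CH2:2].N[CH2:5][CH2:3]O>>C=[CH:4][CH3:2].N/[CH:5]=[CH:3]\O`.

Reading the structures: `C=[C:4]=[CH2:2]` takes up two hydrogens across one of its two double bonds. H3 goes to the terminal methylene carbon C2, H5 to the central carbon C4. C2-C4 drops to a single bond, and what remains is `C=[CH:4][CH3:2]`. The donor `N[CH2:5][CH2:3]O` gives up one hydrogen from each of its two neighbouring carbons: C3 carries the hydroxyl group, C5 carries the amino group. C3-C5 rises to a double bond, which leaves `N/[CH:5]=[CH:3]\O`. At the saddle point the reacting atoms C2, C4, H5, C5, C3 and H3 form a ring of six atoms.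

The geometries come from B3LYP-D3(BJ)/def2-SVP: the saddle point and the minima on both sides. Every other level below is a single point on those structures.

Questions to keep open. How high is the barrier for moving two hydrogens between carbons in the same step? How does the number differ when the level changes? Does the reaction energy differ as well?

Convention: unless something else is named, an energy here is an electronic energy at B3LYP-D3(BJ)/def2-SVP in the gas phase, and a barrier is counted from the separated molecules. For the geometry's own level I have a barrier of 40.1 kcal/mol in electronic energy above the separated molecules at B3LYP-D3(BJ)/def2-SVP in the gas phase, and beside it a reaction energy in electronic energy between the separate, relaxed molecules of the two sides at B3LYP-D3(BJ)/def2-SVP in the gas phase that comes to -18.7 kcal/mol.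

Now the other levels, by name. Same basis set, no dispersion term in the name: going from B3LYP-D3(BJ)/def2-SVP to B3LYP/def2-SVP//B3LYP-D3(BJ)/def2-SVP, in electronic energy in the gas phase, raises the barrier, counted from the separated molecules, by 4.9 kcal/mol. The reaction itself has a reaction energy in electronic energy between the separate, relaxed molecules of the two sides at B3LYP/def2-SVP//B3LYP-D3(BJ)/def2-SVP in the gas phase that comes to -18.7 kcal/mol.

Next level: going from B3LYP-D3(BJ)/def2-SVP to M06-2X/def2-TZVP//B3LYP-D3(BJ)/def2-SVP, in electronic energy in the gas phase, raises the barrier, counted from the separated molecules, by 11.0 kcal/mol. The accompanying single points yield a reaction energy in electronic energy between the separate, relaxed molecules of the two sides at M06-2X/def2-TZVP//B3LYP-D3(BJ)/def2-SVP in the gas phase that comes to -16.1 kcal/mol.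

Then the remaining one: going from B3LYP-D3(BJ)/def2-SVP to ωB97M-V/def2-TZVP//B3LYP-D3(BJ)/def2-SVP, in electronic energy in the gas phase, raises the barrier, counted from the separated molecules, by 10.7 kcal/mol. Here the two sides are separated by a reaction energy in electronic energy between the separate, relaxed molecules of the two sides at ωB97M-V/def2-TZVP//B3LYP-D3(BJ)/def2-SVP in the gas phase that comes to -16.8 kcal/mol.

For quick lookup, the barriers side by side: on the geometries optimised at B3LYP-D3(BJ)/def2-SVP, the saddle point's and those of the minima on both sides, the barrier in electronic energy above the separated molecules in the gas phase comes to 40.1 kcal/mol at B3LYP-D3(BJ)/def2-SVP, 45.0 kcal/mol at B3LYP/def2-SVP, 51.1 kcal/mol at M06-2X/def2-TZVP and 50.8 kcal/mol at ωB97M-V/def2-TZVP.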